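The forecaster saw only the drawn structures, the list of bonds that change, and the method to be applied; no energy, no distance and no bond order from the calculation was available to it. The reaction itself can be read from the drawing `c1ccc([CH:5]=[N+:3]=[N-:6])cc1.COC[CH:9]=[CH2:1]>>COC[C@@H:9]1[C@H:5](c2ccccc2)[N:3]=[N:6][CH2:1]1`. To fix the names, partner A is `[N-:6]=[N+:3]=[CH:5]c1ccccc1`, which bears N3, C5 and N6, and partner B is `[CH2:1]=[CH:9]COC`, which bears C1 and C9. C5 carries the phenyl ring and a hydrogen, N3 is the middle atom of the diazo unit and N6 its terminal nitrogen. In the other molecule C9 carries the methoxymethyl group, and C1 is the unsubstituted methylene end. The bonds C5-C9 and N6-C1 form, so the product contains a five-membered ring in which the phenyl-bearing carbon and the methoxymethyl-bearing carbon are neighbours.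

From these structures the forecaster reasoned that the alkene would be essentially unactivated and only weakly polarized. It reasoned that neither frontier orbital pairing should therefore stand out, and that the barrier should be of ordinary height for a cycloaddition. The forecaster thought that joining the two substituted termini would add something to the cost. It reasoned further that the phenyl ring should spread charge at the dipole carbon and take away some reactivity. The forecaster argued that tightening from the complex toward the saddle point would still cost free energy. On geometry, the forecaster expected the carbon-carbon bond to be the shorter of the two forming bonds. It reasoned that bonding at nitrogen should develop only as the diazo unit bends, so that the nitrogen-carbon distance would stay the longer one. With both contacts expected to be long and the alkene expected to be only partly pyramidalized, the forecaster judged that the transition state would be central.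

Turning to the calculation, geometry comes before energy. The reacting atoms form a ring of five atoms at the saddle point, and the optimised structure has a C5-C9 distance of 2.27 Å at the transition state. On this carbon-carbon contact, the forecast of 2.25 Å for C5-C9 is 0.02 Å shorter than the calculated value and counts as a hit. The other new contact appears with an N6-C1 distance of 2.18 Å. The forecast of 2.55 Å for N6-C1 is 0.37 Å longer than the calculated value. The expectation that the carbon-carbon bond would be the shorter of the two forming bonds does not hold: N6-C1 is the shorter.

How far the bonding has come is a separate question from distance, and it needs a definition: by bond order is meant the Wiberg bond order in the IAO basis, by charge the IAO charge, at B3LYP-D3(BJ)/def2-SVP. On that scale the bond order of C5-C9 at the transition state, 0.34, and that of N6-C1, 0.35, are about the same. Expressed as progress, the two forming bonds have made 36% of their change in bond order on average at the transition state. The bond between C9 and C1 is found with a bond order of 1.55 for C9-C1, and the diazo unit with a bond order of 2.25 for N6-N3. Regarding the place of the saddle point along the path, the blind forecast that the transition state would be central does not hold: the transition state is early.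

The energy remains. For what follows, the level is ωB97M-V/def2-TZVP//B3LYP-D3(BJ)/def2-SVP in the gas phase and the energies are given in free energy (low modes after Grimme, 1 M), unless something else is named; a barrier is counted from the complex of the two partners. The climb comes out as a 23.7 kcal/mol barrier in free energy (low modes after Grimme, 1 M) above the complex of the two partners at ωB97M-V/def2-TZVP//B3LYP-D3(BJ)/def2-SVP in the gas phase. Against that number, the blind forecast of 24.0 kcal/mol for the barrier in free energy (low modes after Grimme, 1 M) above the complex of the two partners at ωB97M-V/def2-TZVP//B3LYP-D3(BJ)/def2-SVP in the gas phase lies 0.3 kcal/mol over the calculated value and counts as a hit.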